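Let us start with what stands on the whiteboard. The reactant is `FC(F)(F)O/[CH:1]=[CH:2]\[CH2:7][O:6][CH:5]=[CH2:3]`. An ether oxygen, O6, joins two unsaturated pieces. On one side it carries a vinyl group, C5 doubly bonded to the terminal methylene C3. On the other side it is bonded to the methylene C7, which leads on to the double bond between C2 and C1. C1 bears a trifluoromethoxy group, and that double bond is drawn cis. The product is `FC(F)(F)O[C@H:1]([CH2:3][CH:5]=[O:6])[CH:2]=[CH2:7]`: an aldehyde at C5 and O6, a new stereocentre at C1 that still carries the trifluoromethoxy group, and a terminal vinyl group made of C2 and C7.

We can read the bond changes off these two drawings. C3-C1 forms. O6-C7 breaks. C5-O6 rises to a double bond, and so does C7-C2. C3-C5 drops to a single bond, and C2-C1 drops to a single bond as well. The six reacting atoms form a ring of six at the transition state, and the path we follow here is the boat.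

Before we look at any number, we retell what a forecaster made of the structures alone. The forecaster reasoned that the oxygen on C1 could support positive character there, but it thought that the trifluoromethyl group would largely cancel this help. The forecaster expected the boat to cost something over the chair, so the barrier should end up somewhat above that of a plain parent ether. The forecaster pictured a dissociative transition state, in which the carbon-oxygen bond would be stretched while the new carbon-carbon bond would still be long. The forecaster judged that the partial bonds would each be about midway, so the transition state should sit centrally. It thought that there would be one transition state and no intermediate on the way.

Now we walk the path. Two conventions come in here: what follows is electronic energy at B3LYP-D3(BJ)/def2-SVP in the gas phase wherever nothing else is named, with each barrier counted from the minimum at the reactant end of the path, and the bond orders are of Wiberg's kind, in the IAO basis.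

On the way up we watch the ether bond at C7 and the gap between the two carbon ends: at 23% of the stretch of the path in which the bonds change the electronic energy at B3LYP-D3(BJ)/def2-SVP in the gas phase is 29.2 kcal/mol above the minimum at the reactant end of the path, with C3-C1 at 2.62 Å (bond order 0.10), O6-C7 at 1.79 Å (0.63).

Where is the top? The calculation places the transition state lies at 43% of the stretch of the path in which the bonds change. The height of that top is a barrier in electronic energy above the minimum at the reactant end of the path at B3LYP-D3(BJ)/def2-SVP in the gas phase that comes to 34.0 kcal/mol. A single-point energy on the same geometry yields a barrier in electronic energy above the minimum at the reactant end of the path at ωB97M-V/def2-TZVP//B3LYP-D3(BJ)/def2-SVP in the gas phase that comes to 39.9 kcal/mol. On the height, the blind forecast of 32.0 kcal/mol for the barrier in electronic energy above the minimum at the reactant end of the path at B3LYP-D3(BJ)/def2-SVP in the gas phase was 2.0 kcal/mol too low, which counts as a hit.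

Next we ask how the two sigma bonds share the work. For the bond that goes, O6-C7 reaches half of its change at 34% of the stretch of the path in which the bonds change; for the bond that comes, C3-C1 reaches half of its change at 59% of that stretch. As for the sequence: the blind forecast that O6-C7 would change before C3-C1 along the path holds: along the path C3-C1 lags behind O6-C7. The forecast that the transition state would be central holds: judged by how far the bond changes have come, the transition state is central.

What remains is the product end, where we look at the new carbon-carbon bond and at how far O6 stands from C7: at 99% of the stretch of the path in which the bonds change the electronic energy at B3LYP-D3(BJ)/def2-SVP in the gas phase is 3.7 kcal/mol above the minimum at the reactant end of the path, with C3-C1 at 1.69 Å (bond order 0.90), O6-C7 at 2.47 Å (0.02).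

Regarding the shape of the whole profile, the blind forecast that the path would run in one stage holds: the path has a single stage.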